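Question: how high is the barrier of the step `Cl/[CH:3]=[CH:1]/[CH:8]=[CH2:2].CN(C)C(=O)C[CH:5]=[O:9]>>CN(C)C(=O)C[C@@H:5]1[CH2:2][CH:8]=[CH:1][C@@H:3](Cl)[O:9]1`, and how far does that number differ from one level of theory to the next?

Answer: two new bonds have to be made, C2-C5 and C3-O9. In the same step C5-O9 drops to a single bond, C2-C8 drops to a single bond, C1-C3 drops to a single bond, and C8-C1 rises to a double bond. The chlorine stays on C3, the dimethylamide side chain stays on C5, and the atoms C5, C2, C8, C1, C3 and O9 close a ring of six in the product. As drawn, from left to right, this step is a hetero-Diels-Alder reaction of a diene with a heterodienophile.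

The saddle point and the minima on both sides were optimised at B3LYP-D3(BJ)/def2-SVP, and every other level here is a single point on those geometries. The transition state is exo, and its reacting atoms form a ring of six atoms. Two things are open. How high is the barrier at the level of the geometry? What do the single points give on the same structures?

Unless something else is named, barriers are counted from the separated molecules and given in electronic energy, in the gas phase, at B3LYP-D3(BJ)/def2-SVP. The calculation gives a 20.0 kcal/mol barrier at B3LYP-D3(BJ)/def2-SVP in the gas phase, in electronic energy, above the separated molecules. With the functional kept and the basis set changed, the first single point yields a 23.8 kcal/mol barrier at B3LYP-D3(BJ)/def2-TZVP//B3LYP-D3(BJ)/def2-SVP in the gas phase, in electronic energy, above the separated molecules. With that basis set and another functional, the second single point yields a 20.6 kcal/mol barrier at PBE0-D3(BJ)/def2-TZVP//B3LYP-D3(BJ)/def2-SVP in the gas phase, in electronic energy, above the separated molecules.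

How far does the energy of the whole step differ from level to level? The optimised structures have a reaction energy of -33.6 kcal/mol at B3LYP-D3(BJ)/def2-SVP in the gas phase, in electronic energy, between the separate, relaxed molecules of the two sides. The first single point returns a reaction energy of -26.4 kcal/mol at B3LYP-D3(BJ)/def2-TZVP//B3LYP-D3(BJ)/def2-SVP in the gas phase, in electronic energy, between the separate, relaxed molecules of the two sides. The second returns a reaction energy of -35.8 kcal/mol at PBE0-D3(BJ)/def2-TZVP//B3LYP-D3(BJ)/def2-SVP in the gas phase, in electronic energy, between the separate, relaxed molecules of the two sides.

Now each barrier against the level of the geometry, in the same order. For the first single point, going from B3LYP-D3(BJ)/def2-SVP to B3LYP-D3(BJ)/def2-TZVP//B3LYP-D3(BJ)/def2-SVP, in electronic energy in the gas phase, raises the barrier, counted from the separated molecules, by 3.8 kcal/mol. For the second single point, going from B3LYP-D3(BJ)/def2-SVP to PBE0-D3(BJ)/def2-TZVP//B3LYP-D3(BJ)/def2-SVP, in electronic energy in the gas phase, moves the barrier, counted from the separated molecules, by 0.6 kcal/mol: the two values count as about the same.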